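Notes to self on this fragmentation. Start from the drawing: `[H]/N=C\[N+:6](=[CH2:8])/[CH:9]=[C-:2]/[H]`. N6 is the positive centre and carries three carbon substituents. One is the methylene C8, drawn as a double bond to N6. One is the formimidoyl carbon, which goes on to an imine nitrogen with its own hydrogen. The third is C9, a vinyl carbon double-bonded to C2, and C2 bears the formal negative charge and one hydrogen. So plus and minus sit two bonds apart, with C9 between them.

The products are `[H]/N=C\[N:6]=[CH2:8]` and `[CH:2]#[CH:9]`. Reading across, only one bond is cut: N6-C9 breaks. As drawn, the lone pair on C2 folds in and C9-C2 rises to a triple bond, while the electrons of the cut bond stay on N6, which ends up neutral. Nothing new forms between heavy atoms, and the hydrogens stay where they are.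

Questions before any numbers. How far has N6-C9 stretched at the saddle point? Does C9-C2 already look like an alkyne there? Does N6 pick up charge on the way? Where along the path does the saddle point lie?

Geometry to start with. The optimised structures have N6-C9 at 1.43 Å at the reactant end of the path and N6-C9 at 1.76 Å at the transition state. For what follows, bond orders are Wiberg bond orders in the IAO basis and charges are IAO charges, at B3LYP-D3(BJ)/def2-SVP. The stretched bond shows an N6-C9 bond order of 0.56 at the transition state, and N6-C9 has covered 45% of the way to its product bond order. The departing two-carbon unit has a C9-C2 bond order of 2.30. The methylene side, drawn double on both sides of the arrow, has a C8-N6 bond order of 1.85.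

Now the charge question. The nitrogen goes from N6 with a charge of 0.01 e at the reactant end of the path to N6 with a charge of -0.07 e at the transition state. For its carbon partner the calculation finds C9 with a charge of -0.16 e at the reactant end of the path and C9 with a charge of -0.16 e at the transition state.

On location and shape: the saddle point is central, and the path runs in one stage.

How high is the climb, and where does the step end? Convention for the energies: unless something else is named, an energy here is an electronic energy at M06-2X/def2-TZVP on geometries from B3LYP-D3(BJ)/def2-SVP in the gas phase, and a barrier is counted from the minimum at the reactant end of the path. The computed cost of reaching the saddle point is a barrier of 3.7 kcal/mol in electronic energy above the minimum at the reactant end of the path at M06-2X/def2-TZVP//B3LYP-D3(BJ)/def2-SVP in the gas phase. How much does that depend on the functional? Checking the methods side by side, on the geometries optimised at B3LYP-D3(BJ)/def2-SVP, the saddle point's and those of the minima on both sides, the barrier in electronic energy above the minimum at the reactant end of the path in the gas phase comes to 5.9 kcal/mol at B3LYP-D3(BJ)/def2-SVP, 2.9 kcal/mol at ωB97M-V/def2-TZVP and 3.7 kcal/mol at M06-2X/def2-TZVP. For the endpoint, with the two fragments still sitting next to each other, the calculation gives a reaction energy in electronic energy between the minima at the two ends of the path at M06-2X/def2-TZVP//B3LYP-D3(BJ)/def2-SVP in the gas phase that comes to -34.9 kcal/mol.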